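Which bonds does the step `C/[CH:6]=[N+:9](/C)[O-:2].C[CH:5]=[S:1]>>C[C@H:6]1[N:9](C)[O:2][C@H:5](C)[S:1]1` make and lose, and where does this step stand in its class?

On the left, the nitrone carries a methyl group and a hydrogen on C6, and a methyl group and O2 on N9; N9 bears the positive formal charge and O2 the negative one. Its partner carries a methyl group and a hydrogen on C5, which is doubly bonded to S1. The step drawn here, read from left to right, is a 1,3-dipolar cycloaddition of a nitrone to a thiocarbonyl group. On the right stands one neutral molecule. It is a saturated five-membered ring of two carbons, one nitrogen, one oxygen and one sulfur. The new bonds are C6-S1 and O2-C5. C6-N9 drops to a single bond, and S1-C5 drops to a single bond. Beside its methyl group and hydrogen, C6 now holds S1 and N9, and C5 holds S1 and O2; both carbons are drawn as stereocentres.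

Only the level of the energy changes: the geometries are those of B3LYP-D3(BJ)/def2-SVP; the comparison is of electronic energies in the gas phase; each reaction energy is taken between the separate, relaxed molecules of the two sides. At B3LYP-D3(BJ)/def2-SVP this step's reaction energy is -27.7 kcal/mol; at B3LYP-D3(BJ)/def2-TZVP it is -21.7 kcal/mol: a shift of +6.0 kcal/mol. Over 40 counted steps of this class, the median shift is +5.3 kcal/mol and eight of ten fall between +4.3 kcal/mol and +7.0 kcal/mol; this step, one of those counted, lies inside that span. Given a further step of the class, its reaction energy at B3LYP-D3(BJ)/def2-SVP plus 5.3 kcal/mol stands for the one at B3LYP-D3(BJ)/def2-TZVP, with a margin of 1.7 kcal/mol (how far the span above reaches from its median); the margin is on the shift between the two levels alone, not on how accurate either level is. Applied to this step, the rule turns -27.7 kcal/mol into -22.4 kcal/mol (plus 5.3 kcal/mol), where B3LYP-D3(BJ)/def2-TZVP gives -21.7 kcal/mol, 0.7 kcal/mol away, inside the margin.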